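What do the drawn structures tell before any energy is known? In `CC(=O)[N-:3][N+:6](C)=[CH2:5]` the methylene carbon C5 is doubly bonded to N6, which carries a methyl group and the positive formal charge. N6 is joined to N3, which carries the negative formal charge and an acetyl group. In `CO[C:4]#[C:2]C` the triple bond runs between C4, which bears a methoxy group, and C2, which bears a methyl group. C5-C2 forms and N3-C4 forms, so a ring closes. The product `COC1=C(C)CN(C)N1C(C)=O` has a five-membered ring.

How high should the climb be? The forecaster reasoned that the methoxy group polarises the alkyne, with C2 as its nucleophilic end and C4 as its accepting end. It reasoned that the acetyl group leaves C5 as the electrophilic end of the other partner and N3 as the nucleophilic one. Such a matched pairing was expected to give an easy climb, though the forecaster thought that bending the alkyne and giving up conjugation in the acylated partner would add some cost. The forecaster argued that trading two pi bonds for two sigma bonds should release a great deal of energy.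

Which number is meant by the barrier has to be fixed beforehand: the level is ωB97M-V/def2-TZVP//B3LYP-D3(BJ)/def2-SVP in the gas phase and the energies are given in electronic energy, unless something else is named; a barrier is counted from the complex of the two partners. With that settled, the saddle point stands at a 14.2 kcal/mol barrier in electronic energy above the complex of the two partners at ωB97M-V/def2-TZVP//B3LYP-D3(BJ)/def2-SVP in the gas phase. On the height of the climb, the blind forecast of 12.0 kcal/mol for the barrier in electronic energy above the complex of the two partners at ωB97M-V/def2-TZVP//B3LYP-D3(BJ)/def2-SVP in the gas phase was 2.2 kcal/mol too low. The far end of the path comes with a reaction energy of -63.7 kcal/mol in electronic energy between the minima at the two ends of the path at ωB97M-V/def2-TZVP//B3LYP-D3(BJ)/def2-SVP in the gas phase. The blind forecast of -48.0 kcal/mol for the reaction energy in electronic energy between the minima at the two ends of the path at ωB97M-V/def2-TZVP//B3LYP-D3(BJ)/def2-SVP in the gas phase was 15.7 kcal/mol too high.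

What does the kind of energy do to this figure? For the vibrational ground level, going from electronic energy to electronic energy with zero-point energy at B3LYP-D3(BJ)/def2-SVP in the gas phase moves the barrier, counted from the complex of the two partners, by 0.6 kcal/mol, which counts as about the same. Next, going from electronic energy to enthalpy at B3LYP-D3(BJ)/def2-SVP in the gas phase moves the barrier, counted from the complex of the two partners, by 0.6 kcal/mol, which counts as about the same. The free energy of activation is the difference in free energy between the saddle point and the chosen starting point, with thermal and entropic terms counted in. In the harmonic treatment the calculation gives an 18.8 kcal/mol barrier in free energy (harmonic, 1 M) above the complex of the two partners at ωB97M-V/def2-TZVP//B3LYP-D3(BJ)/def2-SVP in the gas phase. With the low modes handled after Grimme, one finds a 16.8 kcal/mol barrier in free energy (low modes after Grimme, 1 M) above the complex of the two partners at ωB97M-V/def2-TZVP//B3LYP-D3(BJ)/def2-SVP in the gas phase.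

What remains to be asked is the method itself: on the geometries optimised at B3LYP-D3(BJ)/def2-SVP, the saddle point's and those of the minima on both sides, the barrier in electronic energy above the complex of the two partners in the gas phase comes to 11.1 kcal/mol at B3LYP-D3(BJ)/def2-SVP, 15.2 kcal/mol at M06-2X/def2-TZVP, 14.6 kcal/mol at ωB97X-D/6-311+G(d,p), 13.2 kcal/mol at ωB97X-D/def2-SVP and 14.2 kcal/mol at ωB97M-V/def2-TZVP.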